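`CC(C)/[CH:7]=[S+:1]/[O-:6].c1cc(C[C:3]#[CH:2])co1`

Two bonds have to be made here, C7-C3 and O6-C2, and the drawing shows none that has to break. C7-S1 drops to a single bond, and C3-C2 drops from a triple bond to a double bond. The reaction as drawn is `CC(C)/[CH:7]=[S+:1]/[O-:6].c1cc(C[C:3]#[CH:2])co1>>CC(C)[C@@H:7]1[S:1][O:6][CH:2]=[C:3]1Cc1ccoc1`. The step drawn here, read from left to right, is a 1,3-dipolar cycloaddition of a sulfine (a thiocarbonyl oxide) to an alkyne.

Read the left side group by group. In the sulfine, C7 carries one hydrogen and the isopropyl group and is double-bonded to S1. S1 bears the formal plus charge, and O6, attached to S1, bears the formal minus charge. In the alkyne, C2 is the end carbon and carries the hydrogen, while C3 is tied through a methylene group to a furan ring. The furan ring is drawn the same on both sides, and the methylene group stays on C3. On the right, a new five-membered ring holds sulfur and oxygen next to each other, with one carbon-carbon double bond in it. The isopropyl group now stands on a stereocentre. Reading the labels, the carbon end of the sulfine goes to C3, the carbon that carries the methylene group, and the oxygen end goes to C2.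

What I want from the calculation is the height of the climb and the way these two bonds get made. Throughout, energies are given in electronic energy at B3LYP-D3(BJ)/def2-SVP in the gas phase, unless something else is named, and a barrier is counted from the complex of the two partners. For the bonds, the bond orders are of Wiberg's kind, in the IAO basis. The path has a single stage.

Look at the pairs C7 and C3, O6 and C2, along the computed path: at 1% of the stretch of the path in which the bonds change the electronic energy at B3LYP-D3(BJ)/def2-SVP in the gas phase is 9.9 kcal/mol above the complex of the two partners, with C7-C3 at 2.69 Å (bond order 0.06), O6-C2 at 2.45 Å (0.07). Where does the transition state lie? The transition state lies at 39% of the stretch of the path in which the bonds change. The calculation puts the climb at a 20.5 kcal/mol barrier in electronic energy above the complex of the two partners at B3LYP-D3(BJ)/def2-SVP in the gas phase. Beside it stands a 28.4 kcal/mol barrier in electronic energy above the complex of the two partners at ωB97M-V/def2-TZVP//B3LYP-D3(BJ)/def2-SVP in the gas phase.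

How far have the two forming bonds moved at that point? The two forming bonds have made 32% of their change in bond order at the transition state, on average: by that measure (under 40% early, over 60% late) it is early; where it lies on the way, in per cent of the stretch, is another measure. Is one of them further along there? C7-C3 and O6-C2 are about equally far along at the transition state. Do C7-C3 and O6-C2 change together or one after the other along the path? Along the path C7-C3 and O6-C2 change together. C7-C3 reaches half of its change at 50% of the stretch of the path in which the bonds change, and O6-C2 reaches half of its change at 53% of that stretch.

Turn back to the pairs C7 and C3, O6 and C2, in the computed path: at 99% of the stretch of the path in which the bonds change the electronic energy at B3LYP-D3(BJ)/def2-SVP in the gas phase is 38.2 kcal/mol below the complex of the two partners, with C7-C3 at 1.64 Å (bond order 0.95), O6-C2 at 1.42 Å (1.02). The point at 99% of that stretch is not the path's end: its energy stands 19.7 kcal/mol above the minimum at the product end of the path. The step has a reaction energy in electronic energy between the minima at the two ends of the path at B3LYP-D3(BJ)/def2-SVP in the gas phase that comes to -57.9 kcal/mol. The def2-SVP basis is too small for the bonds of oxidised sulfur. On the same geometries the more reliable ωB97M-V/def2-TZVP gives this step a reaction energy of -47.5 kcal/mol.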